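What has to be made and broken, bond by bond, in `C[CH2:4][OH:5].FC(F)[C:8](c1ccncc1)=[O:1]>>C[CH:4]=[O:5].FC(F)[C@H:8](c1ccncc1)[OH:1]`? The step drawn here, read from left to right, is an uncatalysed transfer of two hydrogens from an alcohol to a carbonyl group.

Start with the bonds: H4-C8 and H5-O1 form, while H4-C4 and O5-H5 break. H4 passes from C4 to C8, and H5 passes from O5 to O1. The molecule that gives up both hydrogens is ethanol, `C[CH2:4][OH:5]`. C4 carries a methyl group, H4, a second hydrogen and O5, and O5 carries H5. It ends as acetaldehyde, `C[CH:4]=[O:5]`, in which C4-O5 rises to a double bond. The other reactant, `[O:1]=[C:8](c1ccncc1)C(F)F`, is a ketone. Its carbonyl carbon C8 is double-bonded to O1 and carries a difluoromethyl group and a pyridine ring, joined through the ring carbon opposite the ring nitrogen. In the product alcohol, `[OH:1][C@@H:8](c1ccncc1)C(F)F`, C8-O1 drops to a single bond and O1 bears the former H5. C8 now holds four different substituents, the former H4, O1, the difluoromethyl group and the pyridine ring, and is a stereocentre, drawn as one configuration.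

The zero of every barrier is the separated molecules; a solvent model enters by single points alone, on the geometries optimised in the gas phase; one level serves throughout, B3LYP-D3(BJ)/def2-SVP, and the energies are electronic. For this step the calculation gives a barrier of 18.3 kcal/mol in a conductor-like polarizable continuum model of acetonitrile and of 17.7 kcal/mol in the SMD (solvation model based on density) continuum model of acetonitrile, and the shift is -0.6 kcal/mol. Looking at all 249 counted steps of this class, the median shift of the barrier is -0.8 kcal/mol; eight of ten lie between -1.0 kcal/mol and -0.5 kcal/mol; this step belongs to those counted and lies within that span. For a further step that belongs to this class, take 0.8 kcal/mol off its barrier in the conductor-like model of acetonitrile to estimate the one in the SMD model of acetonitrile; the margin that goes with the estimate is 0.3 kcal/mol (so far does the span reach from its median); the margin speaks of the shift alone and leaves open whether either model is right. On the present step 18.3 kcal/mol less 0.8 kcal/mol comes out at 17.5 kcal/mol; computed in the SMD model of acetonitrile, the barrier is 17.7 kcal/mol; the two lie 0.2 kcal/mol apart, inside the margin; without the 0.8 kcal/mol of the rule the gap is 0.6 kcal/mol. On the same geometries the more reliable ωB97M-V/def2-TZVP puts this step's gas-phase barrier 9.0 kcal/mol higher than B3LYP-D3(BJ)/def2-SVP does.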